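I read the groups off the drawing: `C[C:9]#[N+:5][CH-:6]/[CH:3]=[C:2](/C1OCCO1)[CH3:8]>>C/[CH:9]=[N:5]/[CH:6]=[CH:3]\[C:2](C1OCCO1)=[CH2:8]`.

C9 carries a methyl group and a triple bond to N5. N5 bears the formal plus charge. Its neighbour C6 bears the formal minus charge and one hydrogen. C6 is joined to C3, and C3 is double-bonded to C2. C2 carries two groups: the methyl carbon C8, which holds H8, and a ring joined through one of its carbons. That ring has five members, two of them oxygen atoms. It is drawn alike on both sides of the arrow.

Now the product. The former H8 stands on C9, and C8 is a methylene end. So H8-C8 breaks and H8-C9 forms. The chain between those two carbons runs through C2, C3, C6 and N5. C8-C2 rises to a double bond. C2-C3 drops to a single bond. C3-C6 rises to a double bond, and N5-C9 drops from a triple to a double bond. The formal charges are gone. The step drawn here, read from left to right, is a [1,6] shift of hydrogen from a methyl group, cis to the dipole on the far carbon of the vinyl group, to the nitrile carbon of a C-vinyl nitrile ylide, giving a 2-azatriene.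

The drawing gives me no energy. How high is the saddle point of this step? How much does that number differ from level to level? The saddle point and the minima on both sides were optimised once, at B3LYP-D3(BJ)/def2-SVP. The two other levels, M06-2X/def2-TZVP and ωB97M-V/def2-TZVP, are single points on those structures. The level is B3LYP-D3(BJ)/def2-SVP in the gas phase, the energies are given in electronic energy and a barrier is counted from the reactant at its lowest located minimum, unless something else is named.

I start at the geometry's own level, which gives a 13.5 kcal/mol barrier in electronic energy above the reactant at its lowest located minimum at B3LYP-D3(BJ)/def2-SVP in the gas phase. The first single point gives a 16.7 kcal/mol barrier in electronic energy above the reactant at its lowest located minimum at M06-2X/def2-TZVP//B3LYP-D3(BJ)/def2-SVP in the gas phase. The second single point brings a 15.1 kcal/mol barrier in electronic energy above the reactant at its lowest located minimum at ωB97M-V/def2-TZVP//B3LYP-D3(BJ)/def2-SVP in the gas phase.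

Now the two ends of the step. What separates them at each level? The geometry's own level gives a -18.5 kcal/mol reaction energy in electronic energy between the reactant and the product, each at its lowest located minimum at B3LYP-D3(BJ)/def2-SVP in the gas phase. I write down a -21.8 kcal/mol reaction energy in electronic energy between the reactant and the product, each at its lowest located minimum at M06-2X/def2-TZVP//B3LYP-D3(BJ)/def2-SVP in the gas phase for the first single point. For the second, the calculation has a -23.9 kcal/mol reaction energy in electronic energy between the reactant and the product, each at its lowest located minimum at ωB97M-V/def2-TZVP//B3LYP-D3(BJ)/def2-SVP in the gas phase.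

Last, I set each single point beside the geometry's own level for the barrier. From B3LYP-D3(BJ)/def2-SVP to M06-2X/def2-TZVP//B3LYP-D3(BJ)/def2-SVP the barrier, counted from the reactant at its lowest located minimum, rises by 3.2 kcal/mol; both barriers are in electronic energy in the gas phase. For the second single point, from B3LYP-D3(BJ)/def2-SVP to ωB97M-V/def2-TZVP//B3LYP-D3(BJ)/def2-SVP the barrier, counted from the reactant at its lowest located minimum, rises by 1.6 kcal/mol; both barriers are in electronic energy in the gas phase.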